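One bond has to break in `CO[C:3]1=[CH:5][C:1](=O)[C@H:7]1c1ccoc1>>CO/[C:3]([CH:5]=[C:1]=O)=[CH:7]\c1ccoc1`: C1-C7, the ring bond between the carbonyl carbon C1 and C7. Draw it out and count the bonds. The reactant has a four-membered ring of carbon atoms with a ketone in it. Going round that ring from C1, one meets C5, C3 and C7. C3 carries the methoxy group, C5 carries one hydrogen, and C7 carries one hydrogen and the furan ring. The ring double bond lies between C3 and C5, and C7 is a drawn stereocentre. In the product the ring is gone and the carbons form an open chain. C5-C3 drops to a single bond, C1-C5 rises to a double bond, and C3-C7 rises to a double bond. C1 keeps its oxygen, so C1 now has two double bonds. No new pair of atoms gets joined; the rest is a shift of double bonds along the chain.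

As drawn, from left to right, this step is an electrocyclic ring opening of a cyclobutenone to a vinylketene.

With the structures read, the path can be followed from the reactant end. From here on, energies are given in electronic energy at B3LYP-D3(BJ)/def2-SVP in the gas phase and a barrier is counted from the minimum at the reactant end of the path, unless something else is named. Also, the charges are IAO charges and the bond orders are of Wiberg's kind, in the IAO basis. Along the path the bonds change in one stage.

The bond to look at is C1-C7. At 2% of the stretch of the path in which the bonds change, the electronic energy at B3LYP-D3(BJ)/def2-SVP in the gas phase is 6.0 kcal/mol above the minimum at the reactant end of the path, with C1-C7 at 1.64 Å (bond order 0.83).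

Where does the transition state lie? The transition state is reached at 59% of the stretch of the path in which the bonds change. And what do C1 and C7 look like there? At 59% of the stretch of the path in which the bonds change, the electronic energy at B3LYP-D3(BJ)/def2-SVP in the gas phase is 19.6 kcal/mol above the minimum at the reactant end of the path, with C1-C7 at 2.14 Å (bond order 0.39). At what point does C1-C7 reach half of its change? C1-C7 reaches half of its change at 54% of the stretch of the path in which the bonds change. How does the transition state stand when it is judged by the bond change? Judged by how far the bond change has come at the transition state, 59% (under 40% early, over 60% late), the transition state is central; the per cent of the stretch says where it lies on the way, which is another measure.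

How high is the barrier for a chemist planning to use this ring opening? The climb comes out as a 19.6 kcal/mol barrier at B3LYP-D3(BJ)/def2-SVP in the gas phase, in electronic energy, above the minimum at the reactant end of the path. A second calculation gives a 24.3 kcal/mol barrier at ωB97M-V/def2-TZVP//B3LYP-D3(BJ)/def2-SVP in the gas phase, in electronic energy, above the minimum at the reactant end of the path.

The bond to look at again is C1-C7, with C1 and C7 now on the far side of the transition state. At 100% of the stretch of the path in which the bonds change, the electronic energy at B3LYP-D3(BJ)/def2-SVP in the gas phase is 10.7 kcal/mol above the minimum at the reactant end of the path, with C1-C7 at 2.58 Å (bond order 0.08). The point at 100% of that stretch is not the path's end: its energy stands 9.3 kcal/mol above the minimum at the product end of the path. The step comes with a 1.4 kcal/mol reaction energy at B3LYP-D3(BJ)/def2-SVP in the gas phase, in electronic energy, between the minima at the two ends of the path.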